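The question is how high the barrier of the step `c1cc2c(cc1-[c:4]1ccc[c:6]([cH:3]1)NS(=O)(C)=O)c(ncn2)NCc1ccccc1OC.[CH3:7]>>O=S(=O)(N[C:6]1=CC=C[C:4](c2ccc3ncnc(NCc4c(OC)cccc4)c3c2)[C@H:3]1[CH3:7])C` stands, and how long C3-C7 is at its transition state.

The forecaster could see the structures, the bonds that change, the level, the medium and what was asked; it could see no number of the calculation. What happens here is an attack of a small carbon radical at a carbon of a six-membered aromatic ring. C3 carries a hydrogen and lies in the ring between C4, which bears the fused two-ring system, and C6, which bears the sulfonamide nitrogen. The new bond C3-C7 forms at that carbon, and C4-C3 and C6-C3 each drop to a single bond in the product.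

The forecaster pictured a small and only weakly polar radical. It reasoned that attack at C3 would give a ring radical with the unpaired spin spread over C4, C6 and the carbon opposite C3. It thought that the ring system on C4 could delocalise the spin further, and that the lone pair of the sulfonamide nitrogen on C6 should add some stabilisation. The forecaster concluded that both effects should lower the barrier relative to plain benzene. It judged that the substituents flanking C3 would impose only a small penalty on the incoming methyl. For the new bond, it expected a length close to that for methyl addition to simple arenes. The forecaster reasoned that the stabilised adduct should make the transition state slightly earlier.

The source of energies and coordinates is OrbMol v2 (a neural network potential). Numbers mean gas-phase electronic energy, counted from the isolated molecules.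

This step has a barrier of 5.6 kcal/mol. The blind forecast of 7.0 kcal/mol for the barrier turned out 1.4 kcal/mol too high. Its energy change is a reaction energy of -20.5 kcal/mol, between the separate, relaxed molecules of both sides. The path was traced from a single initial conformer.

The ring bonds at C3 come next. One of them shows a C4-C3 length of 1.39 Å at the start of the path, C4-C3 at 1.42 Å in the transition state and C4-C3 at 1.51 Å at the product end. Its partner on the other side of C3 shows C6-C3 at 1.39 Å at the reactant end of the path, C6-C3 at 1.41 Å at the transition state and C6-C3 at 1.50 Å at the end of the path.

The new bond remains. The product has a C3-C7 length of 1.55 Å in the path's last minimum, and the saddle point has C3-C7 measuring 2.19 Å at the transition state. The guess of 2.29 Å for C3-C7 lay 0.10 Å too long. The potential was trained to match ωB97M-V in def2-TZVPD. A shift fitted to DFT on similar steps raised the energy of the separated reactants by four tenths of a kcal/mol.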